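Let us start at the board, where an aldehyde group and an alkyne sit one methylene carbon apart: `O=[CH:1][CH2:9][C:7]#[CH:5]>>O=[CH:1][CH:5]=[C:7]=[CH2:9]`. We take our time over the drawing. The aldehyde carbon C1 carries the oxygen and one hydrogen, and it sits on the methylene carbon C9. Next to C9 stands C7, and C7 is joined by a triple bond to the terminal carbon C5, which bears one hydrogen. On the left, two atoms separate C1 from C5. On the right of the arrow, C1 sits directly on C5, and the chain C5, C7, C9 has become an allene with a methylene end at C9. So the formyl group has moved from one end of the three-carbon chain to the other.

Let us count what stays. The oxygen stays on C1, C9 keeps its two hydrogens, and C5 and C1 keep one each. Nothing enters and nothing leaves, so the atoms on the left are the atoms on the right. Four bonds are involved. C1-C9 breaks. C1-C5 is the new bond. C9-C7 rises to a double bond, and C7-C5 drops to a double bond. At the transition state the reacting atoms C1, C9, C7 and C5 form a ring of four atoms.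

Now to the forecast, made from the structures alone. The forecaster pictured a shift of the formyl group across the three-carbon chain. It reasoned that such a shift would have no comfortable orbital pathway. C1 would then sit in a bridged arrangement with partial bonds to both C9 and C5. The forecaster thought that the carbonyl on C1 would help and that C5 would be an acceptable landing site. The forecaster concluded that neither feature would lower the cost dramatically. It expected a barrier of the kind that forced thermal sigmatropic shifts would have. The forecaster argued that the migrating carbon would have to bridge both termini at once. The breaking bond and the forming bond should then change in step, with neither clearly leading. The transition state should sit about midway between reactant and product. The forecaster concluded that a single bridged saddle point would connect the two minima directly.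

Now for the calculation, and to begin with its conventions: energies are given in electronic energy at B3LYP-D3(BJ)/def2-SVP in the gas phase, unless something else is named, and a barrier is counted from the minimum at the reactant end of the path. For the bonds, the charges are IAO charges and the bond orders are of Wiberg's kind, in the IAO basis.

We begin on the reactant side of the path and keep our eyes on C1, with its two contacts to C5 and C9. At 2% of the stretch of the path in which the bonds change the electronic energy at B3LYP-D3(BJ)/def2-SVP in the gas phase is 19.9 kcal/mol above the minimum at the reactant end of the path, with C1-C5 at 2.53 Å (bond order 0.07), C1-C9 at 1.59 Å (0.90). Next we go to the top of the climb. Where on the path is that top? The transition state lies at 32% of the stretch of the path in which the bonds change. How high is that top? The saddle point has a 55.7 kcal/mol barrier in electronic energy above the minimum at the reactant end of the path at B3LYP-D3(BJ)/def2-SVP in the gas phase. Alongside that comes a 58.1 kcal/mol barrier in electronic energy above the minimum at the reactant end of the path at ωB97M-V/def2-TZVP//B3LYP-D3(BJ)/def2-SVP in the gas phase. The blind forecast of 55.0 kcal/mol for the barrier in electronic energy above the minimum at the reactant end of the path at B3LYP-D3(BJ)/def2-SVP in the gas phase came out 0.7 kcal/mol too low, which counts as a hit. As for position, the blind forecast that the transition state would be central holds: judged by how far the bond changes have come, the transition state is central.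

Do the two bonds at C1 change together or one after the other? Taken singly, C1-C9 is half changed at 28% of the stretch of the path in which the bonds change, and C1-C5 is half changed at 38% of that stretch. The blind forecast that the two bonds would change together along the path has the numbers leaning against it: they put the breaking bond C1-C9 ahead, though not by enough on every measure for a firm call. What of the course of the path as a whole? On that count, the forecast that the path would run in one stage holds: along the path the bonds change in one stage.

Beyond the saddle point we go back to the same two contacts at C1. At 50% of the stretch of the path in which the bonds change the electronic energy at B3LYP-D3(BJ)/def2-SVP in the gas phase is 34.8 kcal/mol above the minimum at the reactant end of the path, with C1-C5 at 1.70 Å (bond order 0.78), C1-C9 at 2.38 Å (0.14). At 50% of that stretch the path is not yet at its end: the energy there lies 42.9 kcal/mol above the minimum at the product end of the path. The step as a whole comes with a reaction energy in electronic energy between the minima at the two ends of the path at B3LYP-D3(BJ)/def2-SVP in the gas phase that comes to -8.1 kcal/mol.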